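Let us put the step on the board: `C[C@@H](O)[C@H]1C(=O)N2C(C(=O)[O-])=C(c3ccc(C[n+]4cccc([S@:4]([CH2:9][CH:2]=[CH2:8])=[O:3])c4)cc3)C[C@H]12>>C([n+]1cc(ccc1)[S:4][O:3][CH2:8][CH:2]=[CH2:9])c1ccc(cc1)C1=C(N2[C@@H]([C@H](C2=O)[C@H](O)C)C1)C([O-])=O`.

The forecaster thought right away that the bicyclic lactam, the carboxylate and the hydroxyethyl group were remote and should act only through the electrostatics of the zwitterion.

The reaction is a [2,3]-sigmatropic shift of an allyl sulfoxide.

We read the drawing together. In the reactant S4 carries O3 and C9, with C9 bonded to C2 and a double bond between C2 and C8. On the board C8-O3 forms, C9-S4 breaks, C8-C2 and S4-O3 fall to single bonds and C2-C9 becomes a double bond. In the product O3 sits between S4 and C8.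

How high should the barrier be? The forecaster reasoned that the sulfur-carbon bond would be weak and the sulfur-oxygen bond strongly dipolar. It reasoned that the oxygen would therefore be a good internal nucleophile, and it expected no high-energy intermediate. The forecaster assumed that the pyridinium ring on sulfur would withdraw electrons strongly. That ring should help sulfur accept electron density and should stabilise the developing sulfenate, which would lower the barrier slightly. The forecaster argued that the same ring would also make the sulfinyl oxygen less nucleophilic, so it expected only a modest net effect. The charge separation in the gas phase should change little between the two sides.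

The forecaster pictured a transition state in which C9-S4 should be fairly advanced in breaking, while C8-O3 should remain long.

We turn to the calculation.

A neural network potential named OrbMol v2 produced both geometries and energies.

Barriers start from the reactant-side minimum, in gas-phase electronic energy.

How high is the saddle point? For this step we have a barrier that comes to 23.0 kcal/mol. The path started from one starting conformer.

The blind forecast of 21.0 kcal/mol for the barrier lies 2.0 kcal/mol under the calculated value.

Beside it we can write a 2.4 kcal/mol reaction energy between the path's two minima.

Now we look at the bonds themselves. Bond orders are Wiberg values, taken from GFN2-xTB.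

The saddle point carries a bond order of 0.35 for C8-O3 at the saddle point and a bond order of 0.34 for C9-S4.

We also read a bond order of 1.56 for S4-O3, a bond order of 1.50 for C2-C9 and a bond order of 1.43 for C8-C2.

And the distances? We take the bond that breaks. The reactant has a C9-S4 length of 1.84 Å at the reactant end, and the saddle point has C9-S4 measuring 2.37 Å in the transition structure.

The guess of 2.35 Å for C9-S4 is 0.02 Å shorter than the calculated value.

Next comes the bond that forms. The product has C8-O3 of length 1.45 Å at the product end, and the saddle point has C8-O3 measuring 1.98 Å at the saddle point.

The forecast of 2.05 Å for C8-O3 is 0.07 Å longer than the calculated value. The potential was trained to match ωB97M-V in def2-TZVPD. The energy of the saddle point was lowered by three tenths of a kcal/mol, to match DFT on steps of this kind.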